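In `CC(C)[C@@H]1[C@@H](C)[C@@H:3]2[CH:5]=[N:4][C@H:2]1[N:6]=[N:1]2>>CC(C)[C@@H]1[C@@H](C)[CH:3]=[CH:5][N:4]=[CH:2]1.[N:1]#[N:6]` the bonds that have to break are C3-N1 and N6-C2, and no new bond has to be made between atoms that stand apart. The reactant is a neutral molecule in which C3 and C2 are linked by three separate chains. One chain is N1-N6, drawn as a nitrogen-nitrogen double bond, with N1 on C3 and N6 on C2. Another chain is C5-N4, drawn as a carbon-nitrogen double bond, with C5 on C3 and N4 on C2. The remaining chain is a pair of saturated carbon atoms: the one on C3 carries a methyl group, the one on C2 carries an isopropyl group, and each bears one hydrogen atom. C3, C2 and C5 each carry one hydrogen atom as well. N1 and N6 depart as dinitrogen, in which N1-N6 rises to a triple bond. In the remaining ring, C3-C5 rises to a double bond, C2-N4 rises to a double bond and N4-C5 drops to a single bond. C3, C5 and C2 each end with one hydrogen atom and one double bond. The organic product is a dihydropyridine, a six-membered ring with one nitrogen atom. 37 reactions that we have computed ourselves make up a card (the numbers of one class's reactions, counted together) of this reaction's class: each is, as drawn, a retro-Diels-Alder loss of dinitrogen from the bridged adduct of an azine and an alkene or allene; they all start from the adduct of 3-methyl-1,2,4,5-tetrazine, pyridazine or a 1,2,4-triazine, and ethene, a monosubstituted alkene, an (E)-1,2-disubstituted alkene, a 1,1-disubstituted alkene or a cyclopropene; in all they have 9 to 12 non-hydrogen atoms. Energies are electronic energies at ωB97M-V/def2-TZVP//B3LYP-D3(BJ)/def2-SVP in the gas phase; a barrier counts from the minimum at the reactant end of the path. The card's barriers: median 10.0 kcal/mol; eight in ten from 8.8 kcal/mol to 11.4 kcal/mol. With each member left out in turn, the median of the others misses its barrier by 0.8 kcal/mol on the mean and comes within two kcal/mol for 92% of them. Without this reaction in the count the card's median, its estimate, is 10.0 kcal/mol. This reaction's calculated barrier is 10.8 kcal/mol. This barrier lies inside the span in which eight of ten of the card's barriers lie. The estimate is 0.8 kcal/mol too low; this miss is about as large as the card's mean error, 0.8 kcal/mol. The two breaking bonds go by length on the card: the shorter of each reaction with the shorter ones, the longer with the longer; at the saddle point, the shorter breaking bond (N6-C2 here) measures 1.79 Å to 1.82 Å in eight of ten of the card's reactions, 1.81 Å by the card's estimate and 1.80 Å in the calculation; the longer breaking bond (C3-N1 here) measures 1.81 Å to 1.84 Å in eight of ten of the card's reactions, 1.83 Å by the card's estimate and 1.86 Å in the calculation.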